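Let us start by writing the step on the board: `C[S-:1].C[S@+:4](CC1CC1)[CH3:3]>>C[S:1][CH3:3].C[S:4]CC1CC1`. On the left, S1 carries the negative charge and one methyl group. S4 carries the positive charge and three carbon groups: a plain methyl group, the methyl group that holds C3, and a cyclopropylmethyl group. That last group is a three-membered ring hung on a methylene. C3 itself is a bare methyl carbon. The drawn change is plain: S1-C3 forms and C3-S4 breaks, and two neutral sulfides stand on the right.

As drawn, from left to right, this step is a bimolecular nucleophilic substitution at an onium salt by an anion.

What would we expect from these structures alone? The forecaster judged a methyl carbon the best possible substrate for a backside displacement. It thought the soft, polarizable thiolate sulfur well suited to that soft carbon, and it expected this pairing to keep the barrier low. The forecaster judged the sulfonium an ordinary, good leaving group. To the forecaster the cyclopropane ring was a spectator. It reasoned that one carbon-sulfur bond would be traded for another of essentially the same type. The forecaster argued that neutralising the two charges would release a great deal of energy, but that the lost ion solvation in the continuum would offset a great part of it. It expected a step clearly downhill, though not dramatically so.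

Before we put an energy on the board, we fix one convention: unless the sentence names something else, read every energy as electronic energy at ωB97M-V/def2-TZVP on geometries from B3LYP-D3(BJ)/ma-def2-SVP (with p functions on hydrogen) in a conductor-like polarizable continuum model of acetonitrile and every barrier as measured from the separated molecules; the geometries were optimised in that medium too.

The bare electronic energy gives us a barrier of 13.6 kcal/mol at ωB97M-V/def2-TZVP//B3LYP-D3(BJ)/ma-def2-SVP (with p functions on hydrogen) in a conductor-like polarizable continuum model of acetonitrile, in electronic energy, above the separated molecules. As for the height of this climb, the blind forecast of 12.0 kcal/mol for the barrier in electronic energy above the separated molecules at ωB97M-V/def2-TZVP//B3LYP-D3(BJ)/ma-def2-SVP (with p functions on hydrogen) in a conductor-like polarizable continuum model of acetonitrile was 1.6 kcal/mol too low, which counts as a hit.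

Now we walk along the kinds of energy, keeping the same saddle point in view. With zero-point energy we have a barrier of 13.1 kcal/mol at ωB97M-V/def2-TZVP//B3LYP-D3(BJ)/ma-def2-SVP (with p functions on hydrogen) in a conductor-like polarizable continuum model of acetonitrile, in electronic energy with zero-point energy, above the separated molecules. Moving on to enthalpy, we write down a barrier of 13.5 kcal/mol at ωB97M-V/def2-TZVP//B3LYP-D3(BJ)/ma-def2-SVP (with p functions on hydrogen) in a conductor-like polarizable continuum model of acetonitrile, in enthalpy, above the separated molecules. Free energy comes next, and there the calculation has a barrier of 21.6 kcal/mol at ωB97M-V/def2-TZVP//B3LYP-D3(BJ)/ma-def2-SVP (with p functions on hydrogen) in a conductor-like polarizable continuum model of acetonitrile, in free energy (harmonic, 1 atm), above the separated molecules.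

One term needs a word here. Low modes after Grimme means that the entropy of each vibration lies between that of a harmonic oscillator and that of a free rotor, the softer the vibration the closer to the rotor, while zero-point energy and enthalpy stay harmonic. With that treatment the climb comes out as a barrier of 23.0 kcal/mol at ωB97M-V/def2-TZVP//B3LYP-D3(BJ)/ma-def2-SVP (with p functions on hydrogen) in a conductor-like polarizable continuum model of acetonitrile, in free energy (low modes after Grimme, 1 atm), above the separated molecules.

The standard state is the remaining change on this side of the board, and the harmonic treatment there gives a barrier of 19.8 kcal/mol at ωB97M-V/def2-TZVP//B3LYP-D3(BJ)/ma-def2-SVP (with p functions on hydrogen) in a conductor-like polarizable continuum model of acetonitrile, in free energy (harmonic, 1 M), above the separated molecules. Its partner with low modes after Grimme is a barrier of 21.1 kcal/mol at ωB97M-V/def2-TZVP//B3LYP-D3(BJ)/ma-def2-SVP (with p functions on hydrogen) in a conductor-like polarizable continuum model of acetonitrile, in free energy (low modes after Grimme, 1 M), above the separated molecules.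

So far every number starts from the separated molecules. The two partners also form a complex at the reactant end of the path, and that minimum is a starting point of its own. Counted from there, the electronic energy gives a barrier of 16.9 kcal/mol at ωB97M-V/def2-TZVP//B3LYP-D3(BJ)/ma-def2-SVP (with p functions on hydrogen) in a conductor-like polarizable continuum model of acetonitrile, in electronic energy, above the complex of the two partners. From that same complex, the free energy gives a barrier of 17.0 kcal/mol at ωB97M-V/def2-TZVP//B3LYP-D3(BJ)/ma-def2-SVP (with p functions on hydrogen) in a conductor-like polarizable continuum model of acetonitrile, in free energy (harmonic, 1 M), above the complex of the two partners.

Now we ask how far apart the two zeros lie. Counted from the complex of the two partners the barrier in electronic energy at B3LYP-D3(BJ)/ma-def2-SVP (with p functions on hydrogen) in a conductor-like polarizable continuum model of acetonitrile is 3.2 kcal/mol higher than counted from the separated molecules. One caution: in a basis of this size each partner borrows the other's basis functions once the two are close, which lowers the complex and the transition state by a few kcal/mol against the separated molecules (basis-set superposition).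

Where does the step lead? We find a reaction energy of -31.2 kcal/mol at ωB97M-V/def2-TZVP//B3LYP-D3(BJ)/ma-def2-SVP (with p functions on hydrogen) in a conductor-like polarizable continuum model of acetonitrile, in electronic energy, between the separate, relaxed molecules of the two sides. The blind forecast of -28.0 kcal/mol for the reaction energy in electronic energy between the separate, relaxed molecules of the two sides at ωB97M-V/def2-TZVP//B3LYP-D3(BJ)/ma-def2-SVP (with p functions on hydrogen) in a conductor-like polarizable continuum model of acetonitrile was 3.2 kcal/mol too high. The path shows a reaction energy of -29.6 kcal/mol at ωB97M-V/def2-TZVP//B3LYP-D3(BJ)/ma-def2-SVP (with p functions on hydrogen) in a conductor-like polarizable continuum model of acetonitrile, in electronic energy, between the minima at the two ends of the path. We also record a reaction energy of -26.8 kcal/mol at B3LYP-D3(BJ)/ma-def2-SVP (with p functions on hydrogen) in a conductor-like polarizable continuum model of acetonitrile, in electronic energy, between the minima at the two ends of the path.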